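`N/[CH:5]=[CH:4]/[CH:3]=[C:6]=O`

One bond has to be made in this case, C5-C6, and none is broken outright. The reactant `N/[CH:5]=[CH:4]/[CH:3]=[C:6]=O` is an open chain: an amino group stands on C5, C5 is doubly bonded to C4, C4 is singly bonded to C3, and C3 is doubly bonded to C6, the carbon that also carries the oxygen. The product `N[C@@H:5]1[C:6](=O)[CH:3]=[CH:4]1` is a ring of four carbon atoms. In it C5 is joined to C6, which keeps its oxygen as a ring carbonyl group. The drawn structures show what goes along with the closure. C5-C4 drops to a single bond. C3-C4 rises to a double bond. C3-C6 drops to a single bond. The reacting atoms are the four carbons of the chain, and at the transition state they form a ring of four atoms.

Several things are left open by the drawings. How long is the new bond at the two ends of the stretch in which the bonds change? Where in that stretch does the transition state lie? Do the four changes take place in one stage or in several? And how high is the barrier?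

Two conventions are needed to follow the path. For the bonding, by bond order is meant the Wiberg bond order in the IAO basis, by charge the IAO charge. For the energies, what follows is electronic energy at B3LYP-D3(BJ)/def2-SVP in the gas phase wherever nothing else is named, with each barrier counted from the minimum at the reactant end of the path.

The place to look at the reactant end of the stretch is the gap between the chain's two terminal carbons, the one bearing the amino group and the one bearing the oxygen. The calculation gives the following there: 2% into the stretch of the path in which the bonds change, the electronic energy at B3LYP-D3(BJ)/def2-SVP in the gas phase stands at 13.2 kcal/mol above the minimum at the reactant end of the path; C5-C6 is 2.47 Å long (bond order 0.09).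

The next matter is the course of the changes between the two ends. According to the calculation, along the path the bonds change in one stage. For the new bond itself, C5-C6 is half changed at 45% of the stretch of the path in which the bonds change.

The saddle point can then be located on the same scale. The calculation finds that the transition state lies at 42% of that stretch, and judged by how far the bond changes have come, the transition state is central. Its height comes out as a 27.0 kcal/mol barrier in electronic energy above the minimum at the reactant end of the path at B3LYP-D3(BJ)/def2-SVP in the gas phase. A single-point evaluation on the same geometry gives a 27.8 kcal/mol barrier in electronic energy above the minimum at the reactant end of the path at ωB97M-V/def2-TZVP//B3LYP-D3(BJ)/def2-SVP in the gas phase.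

What remains is the product end of the stretch, where the same two carbons are again the ones to look at, now as neighbours in the four-membered ring. The length and bond order of their contact, and the energy that goes with them, are what the discussion of this case can rest on; nothing is claimed for the path beyond that point. In the calculation, 100% into the stretch of the path in which the bonds change, the electronic energy at B3LYP-D3(BJ)/def2-SVP in the gas phase stands at 11.2 kcal/mol above the minimum at the reactant end of the path; C5-C6 is 1.65 Å long (bond order 0.84).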